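`CC[C:3](=[O:6])[C:9](C(F)F)([O-:5])[CH:8](F)F`

I start with what is drawn. C9 carries the negatively charged oxygen O5 and two difluoromethyl groups, and C8 is the carbon of one of them. Its neighbour C3 is a carbonyl carbon, with O6 as the carbonyl oxygen and an ethyl group as its other substituent. The reaction as drawn is `CC[C:3](=[O:6])[C:9](C(F)F)([O-:5])[CH:8](F)F>>CC[C@@:3]([O-:6])([C:9](C(F)F)=[O:5])[CH:8](F)F`.

As drawn, from left to right, this step is an alpha-ketol rearrangement of an alkoxide, a carbon group passing from the carbinol carbon to the carbonyl carbon.

I read off the changes. C8-C3 forms. C9-C8 breaks. O5-C9 rises to a double bond. C3-O6 drops to a single bond. In the product the negative charge stands on O6, and C3 carries O6, C8, C9 and the ethyl group.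

Now my questions. What number do I call the barrier of this one saddle point? How does it move from one kind of energy to the next? From which point do I count it? Where does the step lead?

I need a convention first. Unless something else is named, an energy here is an electronic energy at ωB97M-V/def2-TZVP on geometries from B3LYP-D3(BJ)/ma-def2-SVP (with p functions on hydrogen) in a conductor-like polarizable continuum model of water and a barrier is counted from the reactant at its lowest located minimum; the geometries were optimised in that medium too. The calculation gives a 30.9 kcal/mol barrier at ωB97M-V/def2-TZVP//B3LYP-D3(BJ)/ma-def2-SVP (with p functions on hydrogen) in a conductor-like polarizable continuum model of water, in electronic energy, above the reactant at its lowest located minimum.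

I take the next kind of energy. The saddle point carries a 29.6 kcal/mol barrier at ωB97M-V/def2-TZVP//B3LYP-D3(BJ)/ma-def2-SVP (with p functions on hydrogen) in a conductor-like polarizable continuum model of water, in electronic energy with zero-point energy, above the reactant at its lowest located minimum.

The enthalpy of activation is the enthalpy difference between the saddle point and the reactant. For this step I write down a 29.6 kcal/mol barrier at ωB97M-V/def2-TZVP//B3LYP-D3(BJ)/ma-def2-SVP (with p functions on hydrogen) in a conductor-like polarizable continuum model of water, in enthalpy, above the reactant at its lowest located minimum.

Then I move on to free energy. The step has a 29.2 kcal/mol barrier at ωB97M-V/def2-TZVP//B3LYP-D3(BJ)/ma-def2-SVP (with p functions on hydrogen) in a conductor-like polarizable continuum model of water, in free energy (harmonic, 1 atm), above the reactant at its lowest located minimum.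

I change the standard state. I note a 29.2 kcal/mol barrier at ωB97M-V/def2-TZVP//B3LYP-D3(BJ)/ma-def2-SVP (with p functions on hydrogen) in a conductor-like polarizable continuum model of water, in free energy (harmonic, 1 M), above the reactant at its lowest located minimum.

Now I treat the low modes differently. That entry is a 29.4 kcal/mol barrier at ωB97M-V/def2-TZVP//B3LYP-D3(BJ)/ma-def2-SVP (with p functions on hydrogen) in a conductor-like polarizable continuum model of water, in free energy (low modes after Grimme, 1 atm), above the reactant at its lowest located minimum.

I change the standard state once more. I arrive at a 29.4 kcal/mol barrier at ωB97M-V/def2-TZVP//B3LYP-D3(BJ)/ma-def2-SVP (with p functions on hydrogen) in a conductor-like polarizable continuum model of water, in free energy (low modes after Grimme, 1 M), above the reactant at its lowest located minimum.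

The starting point is my next question. The path has a minimum of its own at the reactant end. From that zero I have a 29.2 kcal/mol barrier at ωB97M-V/def2-TZVP//B3LYP-D3(BJ)/ma-def2-SVP (with p functions on hydrogen) in a conductor-like polarizable continuum model of water, in electronic energy, above the minimum at the reactant end of the path.

Last, I go to where the step leads.

The step shows a 5.1 kcal/mol reaction energy at ωB97M-V/def2-TZVP//B3LYP-D3(BJ)/ma-def2-SVP (with p functions on hydrogen) in a conductor-like polarizable continuum model of water, in electronic energy, between the minima at the two ends of the path.

The path shows a 5.4 kcal/mol reaction energy at B3LYP-D3(BJ)/ma-def2-SVP (with p functions on hydrogen) in a conductor-like polarizable continuum model of water, in electronic energy, between the minima at the two ends of the path.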